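`C[c:4]1[n:8][n:7][n:9](-c2cccc(-c3cccc(Cl)c3)c2)[n:1]1`

The bonds C4-N8 and N9-N7 are the ones at issue in `C[c:4]1[n:8][n:7][n:9](-c2cccc(-c3cccc(Cl)c3)c2)[n:1]1>>C[C:4]#[N+:1][N-:9]c1cccc(-c2cccc(Cl)c2)c1.[N:8]#[N:7]`. As drawn, from left to right, this step is a loss of dinitrogen from a 2-substituted tetrazole to a nitrile imine. The reactant `C[c:4]1[n:8][n:7][n:9](-c2cccc(-c3cccc(Cl)c3)c2)[n:1]1` is a tetrazole: a five-membered ring of one carbon, C4, and four nitrogens, N1, N7, N8 and N9. C4 carries a methyl group. N9 carries a phenyl ring, and that ring bears, meta to N9, a second phenyl ring with a chlorine atom meta to the link between the two rings. C4 has N1 and N8 as its ring neighbours, and C4-N8 breaks. N9 has N1 and N7 as its ring neighbours, and N9-N7 breaks. The drawing shows no bond that forms. N7 and N8, bonded to each other in the ring, are drawn with a triple bond between them in the dinitrogen molecule `N#N`. The other product, `C[C:4]#[N+:1][N-:9]c1cccc(-c2cccc(Cl)c2)c1`, is an open chain of C4, N1 and N9. There C4 bears the methyl group and is joined to N1 by a triple bond. N1 carries a formal positive charge and N9 a formal negative charge, and N9 bears the chlorinated biaryl group. As its zero a barrier has the reactant at its lowest located minimum; the barriers told here are electronic energies, all at B3LYP-D3(BJ)/def2-SVP; no structure was relaxed in a solvent model: each such model acts on the gas-phase geometries as they are. For this step the calculation gives a barrier of 39.9 kcal/mol in a conductor-like polarizable continuum model of acetonitrile and of 40.7 kcal/mol in the SMD (solvation model based on density) continuum model of acetonitrile: a change of +0.8 kcal/mol. In the class as counted, 274 steps, the barrier shifts by a median of +1.1 kcal/mol, in eight of ten steps by +0.7 kcal/mol to +1.3 kcal/mol; this step belongs to those counted and lies within that span. Turning to a further step of this class, the barrier in the conductor-like model of acetonitrile plus 1.1 kcal/mol serves as the estimate of the one in the SMD model of acetonitrile, plus or minus 0.4 kcal/mol, the span's greatest distance from the median; the margin is on the shift alone, not on how true either model is. On the present step 39.9 kcal/mol plus 1.1 kcal/mol comes out at 41.0 kcal/mol; in the SMD model of acetonitrile the calculation finds 40.7 kcal/mol, so that 0.3 kcal/mol lies between the two, inside the margin; without the 1.1 kcal/mol of the rule the gap is 0.8 kcal/mol.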